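How high is the barrier of this step, and how far does the number differ from one level of theory to another?

Let us begin with the drawing: `C[Si](C)(C)[C:8]([CH:9]=[CH2:1])=[CH2:5].N#C/[CH:7]=[CH:4]/Cl>>C[Si](C)(C)[C:8]1=[CH:9][CH2:1][C@H:4](Cl)[C@@H:7](C#N)[CH2:5]1`. In the four-carbon chain C1, C9, C8, C5 the trimethylsilyl group sits on C8. The neighbours of C8 are C9 and the methylene end C5, and C9 is bonded to the other methylene end, C1. The partner molecule has two carbons joined by a double bond, C4 and C7. The chlorine atom sits on C4 and the cyano group on C7.

Now read across the arrow. Two bonds form, C1-C4 and C5-C7, so a six-membered ring closes in the product. C9-C8 rises to a double bond. C1-C9 drops to a single bond, as do C8-C5 and C4-C7. The step drawn here, read from left to right, is a Diels-Alder reaction.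

The calculation locates an exo saddle point, with the cyano group as the reference group and the reacting atoms in a ring of six atoms. The saddle point and the minima on both sides were optimised at B3LYP-D3(BJ)/def2-SVP in the gas phase, and every other level is a single point on those geometries.

Three questions are open. What barrier does each level give on these structures? What reaction energy does each level give? And how far does each barrier stand from the one at the level of the geometry itself?

The setting, unless another is named: electronic energy, B3LYP-D3(BJ)/def2-SVP, the gas phase, with a barrier measured from the separated molecules.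

Take the barrier. In the calculation, level after level on the same structures (the saddle point and the minima on both sides, from B3LYP-D3(BJ)/def2-SVP), the barrier in electronic energy above the separated molecules in the gas phase reads 10.4 kcal/mol at B3LYP-D3(BJ)/def2-SVP, 21.8 kcal/mol at B3LYP/def2-SVP, 13.8 kcal/mol at M06-2X/6-31G(d), 16.8 kcal/mol at M06-2X/def2-TZVP, 8.8 kcal/mol at PBE0-D3(BJ)/def2-SVP and 17.4 kcal/mol at ωB97M-V/def2-TZVP.

Now the reaction energy, with the product set against the two reactants. The level of the geometry gives a -50.2 kcal/mol reaction energy at B3LYP-D3(BJ)/def2-SVP in the gas phase, in electronic energy, between the separate, relaxed molecules of the two sides. The same structures carry a -41.4 kcal/mol reaction energy at B3LYP/def2-SVP//B3LYP-D3(BJ)/def2-SVP in the gas phase, in electronic energy, between the separate, relaxed molecules of the two sides. Beside it stands a -55.7 kcal/mol reaction energy at M06-2X/6-31G(d)//B3LYP-D3(BJ)/def2-SVP in the gas phase, in electronic energy, between the separate, relaxed molecules of the two sides. Next comes a -49.3 kcal/mol reaction energy at M06-2X/def2-TZVP//B3LYP-D3(BJ)/def2-SVP in the gas phase, in electronic energy, between the separate, relaxed molecules of the two sides. Then the calculation has a -60.3 kcal/mol reaction energy at PBE0-D3(BJ)/def2-SVP//B3LYP-D3(BJ)/def2-SVP in the gas phase, in electronic energy, between the separate, relaxed molecules of the two sides. The remaining level gives a -51.9 kcal/mol reaction energy at ωB97M-V/def2-TZVP//B3LYP-D3(BJ)/def2-SVP in the gas phase, in electronic energy, between the separate, relaxed molecules of the two sides.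

That leaves the third question, how far each barrier for this saddle point stands from the barrier at the level of the geometry. Keep the same order as before and lay each shift beside its barrier. Start at the top of that order: going from B3LYP-D3(BJ)/def2-SVP to B3LYP/def2-SVP//B3LYP-D3(BJ)/def2-SVP, in electronic energy in the gas phase, raises the barrier, counted from the separated molecules, by 11.4 kcal/mol. Next, going from B3LYP-D3(BJ)/def2-SVP to M06-2X/6-31G(d)//B3LYP-D3(BJ)/def2-SVP, in electronic energy in the gas phase, raises the barrier, counted from the separated molecules, by 3.4 kcal/mol. After that, going from B3LYP-D3(BJ)/def2-SVP to M06-2X/def2-TZVP//B3LYP-D3(BJ)/def2-SVP, in electronic energy in the gas phase, raises the barrier, counted from the separated molecules, by 6.4 kcal/mol. For the same saddle point, going from B3LYP-D3(BJ)/def2-SVP to PBE0-D3(BJ)/def2-SVP//B3LYP-D3(BJ)/def2-SVP, in electronic energy in the gas phase, lowers the barrier, counted from the separated molecules, by 1.6 kcal/mol. Finally, going from B3LYP-D3(BJ)/def2-SVP to ωB97M-V/def2-TZVP//B3LYP-D3(BJ)/def2-SVP, in electronic energy in the gas phase, raises the barrier, counted from the separated molecules, by 7.0 kcal/mol.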